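Question: for the step `COC[N@@H+:3](C)[BH3-:4].O=[C:5]=[O:1]>>COC[N:3](C)[BH2:4].O=[CH:5][OH:1]`, how high is the barrier, how long are the two forming bonds to hydrogen at the transition state, and where on the path does that saddle point stand?

Seeing the structures, the forecaster pictured a concerted cyclic transfer, with H4 moving to C5 as a hydride and H3 moving to O1 as a proton. The step drawn here, read from left to right, is a transfer of two hydrogens from an amine borane to carbon dioxide. Partner A is `[BH3-:4][N@H+:3](C)COC`, which bears N3, H3, B4 and H4, and partner B is `O=[C:5]=[O:1]`, which bears O1 and C5. In the drawing, H3-N3 and B4-H4 break, H3-O1 and H4-C5 form, and C5-O1 drops to a single bond.

The forecaster reasoned that the methyl and methoxymethyl groups on N3 would push electron density onto boron and make H4 more hydridic, which should cheapen the hydride transfer. It reasoned that these groups should also make H3 less acidic and should retard the proton transfer slightly. The forecaster argued that an internal contact between the ether oxygen and H3 would steady the reactant complex and add to the barrier. It thought that carbon dioxide would accept a hydride poorly until it began to bend, and that the cost of bending would weigh heavily in the barrier. The forecaster concluded that these effects should leave an accessible barrier.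

For the forming bonds, the forecaster expected H4-C5 to be moderately long but clearly engaged. It expected H3-O1 to be slightly shorter, since the proton is small and its transfer should be well along in a synchronous ring. The forecaster concluded that the transition state should lie in the central region of the path, with both forming bonds partly made.

Now the calculation. Its saddle point carries a single imaginary frequency of 1151i cm-1. Of the stretching of the four forming and breaking bonds in the imaginary mode, H3-O1 makes up 45%, and of the stretching of the four forming and breaking bonds in the imaginary mode, H3-N3 makes up 46%.

The next question is the height of the barrier. Energies are given in electronic energy at ωB97M-V/def2-TZVP//B3LYP-D3(BJ)/def2-SVP in the gas phase and a barrier is counted from the complex of the two partners, unless something else is named. Level after level on the same structures (the saddle point and the minima on both sides, from B3LYP-D3(BJ)/def2-SVP), the barrier in electronic energy above the complex of the two partners in the gas phase reads 23.4 kcal/mol at B3LYP-D3(BJ)/def2-SVP, 25.7 kcal/mol at B3LYP-D3(BJ)/6-31G(d), 27.7 kcal/mol at M06-2X/def2-TZVP, 21.6 kcal/mol at PBE0-D3(BJ)/def2-SVP and 29.3 kcal/mol at ωB97M-V/def2-TZVP. The blind forecast of 27.0 kcal/mol for the barrier in electronic energy above the complex of the two partners at ωB97M-V/def2-TZVP//B3LYP-D3(BJ)/def2-SVP in the gas phase lies 2.3 kcal/mol under the calculated value. Across the whole step the path carries a reaction energy of 6.2 kcal/mol at ωB97M-V/def2-TZVP//B3LYP-D3(BJ)/def2-SVP in the gas phase, in electronic energy, between the minima at the two ends of the path. On the cost of reaching the saddle-point shapes, the electronic distortion energy of partner A at B3LYP-D3(BJ)/def2-SVP in the gas phase, 47.1 kcal/mol, is larger than that of partner B, 41.9 kcal/mol. Against that stands an electronic interaction energy of -72.8 kcal/mol between the two distorted partners at the transition state at B3LYP-D3(BJ)/def2-SVP in the gas phase.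

The geometry comes next, beginning at the carbon. The optimised structure has H4-C5 measuring 1.23 Å at the transition state. The forecast of 1.40 Å for H4-C5 is 0.17 Å longer than the calculated value. On the oxygen side, the saddle point has H3-O1 measuring 1.24 Å. The forecast of 1.35 Å for H3-O1 is 0.11 Å longer than the calculated value. The bond at nitrogen runs from H3-N3 measuring 1.02 Å at the reactant end of the path to H3-N3 measuring 1.26 Å at the transition state. The bond at boron runs from B4-H4 measuring 1.23 Å at the reactant end of the path to B4-H4 measuring 1.55 Å at the transition state.

The electrons remain to be followed. By bond order is meant the Wiberg bond order in the IAO basis, by charge the IAO charge, at B3LYP-D3(BJ)/def2-SVP. On the orbitals, the gap from the HOMO of partner B to the LUMO of partner A at B3LYP-D3(BJ)/def2-SVP, 10.7 eV, is larger than the gap from the HOMO of partner A to the LUMO of partner B at B3LYP-D3(BJ)/def2-SVP, 8.2 eV. Partner A has given up 0.39 e of charge at the transition state, and partner B has taken up 0.39 e of charge at the transition state. The charge at boron runs from -0.37 e on B4 at the reactant end of the path to -0.08 e on B4 at the transition state. The charge at carbon runs from 0.70 e on C5 at the reactant end of the path to 0.50 e on C5 at the transition state.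

The last question is the position of the saddle point on the path. The bond order of H3-O1 at the transition state, 0.41, is smaller than that of H4-C5, 0.61, and the bond order of B4-H4 at the transition state, 0.31, is smaller than that of H3-N3, 0.45. H4-C5 has covered 68% of the way to its product bond order at the transition state, and B4-H4 has covered 69% of the way to its product bond order. H3-O1 has covered 49% of the way to its product bond order, and H3-N3 has covered 49% of the way to its product bond order. The four forming and breaking bonds have made 59% of their change in bond order on average. The blind forecast that the transition state would be central holds: the saddle point is central.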